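`C1CC1[N+:2](=[CH2:8])[O-:1].CC/[CH:7]=[N:9]/C`

I start with the ring of atoms in which the bonds change. It has five members: O1, N2, C8, N9 and C7. I write the step down as drawn: `C1CC1[N+:2](=[CH2:8])[O-:1].CC/[CH:7]=[N:9]/C>>CC[C@H:7]1[O:1][N:2](C2CC2)[CH2:8][N:9]1C`. As drawn, from left to right, this step is a 1,3-dipolar cycloaddition of a nitrone to an imine.

Now I read the left side. N2 carries the cyclopropyl group, a double bond to C8 and a single bond to O1. N2 bears the formal positive charge and O1 the formal negative one. So the three atoms O1, N2 and C8 form one chain. The partner has a double bond between C7 and N9. C7 carries the ethyl group. N9 carries the methyl group.

Now the right side. O1 stays bound to N2, and N2 stays bound to C8. C8 is joined to N9, N9 to C7, and C7 to O1, so the ring closes. Two bonds must form: C8-N9 and O1-C7. C8-N2 drops to a single bond. N9-C7 drops to a single bond. That is my list. I hold on to it.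

Next I need my terms. The bond orders are of Wiberg's kind, in the IAO basis. Unless the sentence names something else, read every energy as electronic energy at B3LYP-D3(BJ)/def2-SVP in the gas phase and every barrier as measured from the complex of the two partners.

I look at C8 and N9, and at O1 and C7. The point at 3% of the stretch of the path in which the bonds change has an electronic energy at B3LYP-D3(BJ)/def2-SVP in the gas phase of 6.8 kcal/mol above the complex of the two partners, with 2.73 Å for C8-N9 (bond order 0.04), 2.48 Å for O1-C7 (0.07).

Where does the transition state lie? The transition state comes at 58% of the stretch of the path in which the bonds change. The ring of five atoms there is endo: the ethyl group on C7 points to the side of N2.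

How high does it stand? The climb comes to a 19.8 kcal/mol barrier above the complex of the two partners, in electronic energy at B3LYP-D3(BJ)/def2-SVP in the gas phase. Right beside it comes a 20.4 kcal/mol barrier above the complex of the two partners, in electronic energy at ωB97M-V/def2-TZVP//B3LYP-D3(BJ)/def2-SVP in the gas phase.

How far have the two forming bonds come at that point? At the transition state the two forming bonds stand, on average, at 44% of their change in bond order; under 40% counts as early and over 60% as late, so it is central; the per cent of the stretch measures something else, the place on the way.

Which of them has come further, C8-N9 or O1-C7? O1-C7 and C8-N9 are about equally far along at the transition state.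

And along the path, do they change together or one after the other? Along the path O1-C7 and C8-N9 change together. C8-N9 reaches half of its change at 63% of the stretch of the path in which the bonds change. O1-C7 reaches half of its change at 61% of that stretch. The path runs in one stage.

Now I look again at C8-N9 and O1-C7. The point at 75% of the stretch of the path in which the bonds change has an electronic energy at B3LYP-D3(BJ)/def2-SVP in the gas phase of 13.8 kcal/mol above the complex of the two partners, with 1.83 Å for C8-N9 (bond order 0.69), 1.79 Å for O1-C7 (0.66). The path goes on beyond the point at 75% of that stretch: the energy there is still 28.4 kcal/mol above the minimum at the product end of the path. The step has a reaction energy of -14.6 kcal/mol between the minima at the two ends of the path, in electronic energy at B3LYP-D3(BJ)/def2-SVP in the gas phase.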